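Let us stand at the reactant end of the path and read the drawing. On the board we have `N#C/[CH:4]=[CH:7]\[CH2:2][N:8]=[N+:9]=[N-:3]>>N#C[C@H:4]([CH:7]=[CH2:2])[N:3]=[N+:9]=[N-:8]`. As drawn, from left to right, this step is a [3,3]-sigmatropic shift of an allylic azide (Winstein rearrangement).

We take the left side atom by atom. C2 is a methylene carbon, joined on one side to C7 and on the other to N8, the inner nitrogen of the azide. N8 is joined to N9, and N9 to the terminal N3. C7 is double-bonded to C4, and C4 carries the cyano group. So we have a row of six atoms: N3, N9, N8, C2, C7, C4. N9 carries the formal positive charge on both sides of the arrow, whereas the formal negative charge stands on N3 on the left and on N8 on the right.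

On the right side, C4 bears a hydrogen, the cyano group, the azide and the vinyl unit made of C7 and C2. So N3-C4 forms and N8-C2 breaks, which moves the azide from C2 to C4. C2-C7 rises to a double bond, and C7-C4 drops to a single bond.

Numbers come next, and two conventions go on the board with them. The bond orders are of Wiberg's kind, in the IAO basis and the charges are IAO charges. Barriers are counted from the minimum at the reactant end of the path; unless something else is named they are given in electronic energy, in the gas phase, at B3LYP-D3(BJ)/def2-SVP.

Our attention goes to the two ends of the row, N3 with C4, and to its middle, N8 with C2. How long are N3-C4 and N8-C2 near the start of the stretch of the path in which the bonds change? 2% into the stretch of the path in which the bonds change, the electronic energy at B3LYP-D3(BJ)/def2-SVP in the gas phase stands at 10.5 kcal/mol above the minimum at the reactant end of the path; N3-C4 is 2.65 Å long (bond order 0.03), N8-C2 is 1.54 Å long (0.88).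

Next we turn to the top of the path. Where does the transition state lie? The transition state comes at 51% of the stretch of the path in which the bonds change. And how long are N3-C4 and N8-C2 at that point? 51% into the stretch of the path in which the bonds change, the electronic energy at B3LYP-D3(BJ)/def2-SVP in the gas phase stands at 29.4 kcal/mol above the minimum at the reactant end of the path; N3-C4 is 2.09 Å long (bond order 0.37), N8-C2 is 2.16 Å long (0.32). How far have these two bonds come in bond order there? The two forming and breaking bonds have made 53% of their change in bond order at the transition state, on average: by that measure (under 40% early, over 60% late) it is central; where it lies on the way, in per cent of the stretch, is another measure.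

How high is that saddle point? The climb comes out as a 29.4 kcal/mol barrier in electronic energy above the minimum at the reactant end of the path at B3LYP-D3(BJ)/def2-SVP in the gas phase. Beside it stands a 31.7 kcal/mol barrier in electronic energy above the minimum at the reactant end of the path at ωB97M-V/def2-TZVP//B3LYP-D3(BJ)/def2-SVP in the gas phase. The path runs in one stage.

We now go down the far side, with N3 and C4 in view once more. How long are N3-C4 and N8-C2 near the close of the stretch? 97% into the stretch of the path in which the bonds change, the electronic energy at B3LYP-D3(BJ)/def2-SVP in the gas phase stands at 15.0 kcal/mol above the minimum at the reactant end of the path; N3-C4 is 1.54 Å long (bond order 0.86), N8-C2 is 2.68 Å long (0.04). At 97% of that stretch the path is not yet at its end: the energy there lies 8.1 kcal/mol above the minimum at the product end of the path. The calculation gives a reaction energy of 6.9 kcal/mol in electronic energy between the minima at the two ends of the path at B3LYP-D3(BJ)/def2-SVP in the gas phase.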